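The forecaster thought first of the atoms that must meet: `CCC/[C:2](C)=[S+:5]/[O-:6].CCOC(=O)[C:7]#[CH:3]>>CCC[C@:2]1(C)[S:5][O:6][C:7](C(=O)OCC)=[CH:3]1`. As drawn, from left to right, this step is a 1,3-dipolar cycloaddition of a sulfine (a thiocarbonyl oxide) to an alkyne. Partner A is `CCC/[C:2](C)=[S+:5]/[O-:6]`, which bears C2, S5 and O6, and partner B is `[CH:3]#[C:7]C(=O)OCC`, which bears C3 and C7. C2 bears the propyl and methyl groups, S5 stands between C2 and O6, C7 bears the ester group, and C3 is the terminal carbon of the alkyne. C2-C3 forms and O6-C7 forms, and the drawn product carries a five-membered ring of C2, S5, O6, C7 and C3. C3-C7 is a triple bond on the left and a double bond on the right, and C2-S5 drops to a single bond.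

The forecaster reasoned that the propyl and methyl groups on C2 would push electron density onto that carbon and make it the nucleophilic end of the dipole. It thought the oxygen end would be the harder and less nucleophilic terminus. The forecaster reasoned that the ester group would withdraw density from the triple bond and polarize it, with the terminal carbon C3 as the electrophilic site. The pairing of C2 with C3 should then carry the carbon-carbon bond considerably ahead of the oxygen-carbon bond at the transition state. The forecaster assumed a distance for each forming bond on that footing, with O6-C7 trailing well behind C2-C3. Sulfines were expected to be only moderately reactive dipoles. The two alkyl groups at C2 should also raise the cost of pyramidalizing that carbon. The ester on the alkyne and the match of the two ends should offset this cost. The forecaster inferred a figure for the barrier from that balance. The forecaster reasoned that forming two new bonds from a triple bond and a polar dipole would release much energy, so the transition state should be reached with both forming bonds still long and should lie early on the path.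

The calculation locates a saddle point with a single imaginary frequency of 463i cm-1, and the path runs in one stage. The optimised structure has a C2-C3 distance of 1.99 Å at the transition state; the forecast of 2.15 Å for C2-C3 is 0.16 Å longer than the calculated value. The second forming bond comes out as an O6-C7 distance of 2.44 Å. The forecast of 2.45 Å for O6-C7 is 0.01 Å longer than the calculated value and counts as a hit. For comparison, the path ends with a C2-C3 distance of 1.51 Å at the product end of the path and an O6-C7 distance of 1.36 Å.

The charges are IAO charges and the bond orders are of Wiberg's kind, in the IAO basis, at B3LYP-D3(BJ)/def2-SVP. The saddle point has a bond order of 0.47 for C2-C3 at the transition state and a bond order of 0.21 for O6-C7. The bonds that the partners bring along carry a bond order of 1.21 for C2-S5, a bond order of 2.40 for C3-C7 and a bond order of 1.20 for S5-O6. C2-C3 stands at 46% of its change in bond order, and O6-C7 stands at 19% of its change in bond order. On average the two forming bonds stand at 33% of their change in bond order. The blind forecast that the transition state would be early holds: the saddle point is early. Along the path O6-C7 lags behind C2-C3, and of the stretching of the two forming bonds in the imaginary mode, C2-C3 makes up 91%.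

Charge moves between the partners as well: partner A has given up 0.05 e of charge at the transition state, and partner B has taken up 0.05 e of charge at the transition state. For the carbon of partner A, the path opens with C2 with a charge of -0.18 e at the reactant end of the path and passes through C2 with a charge of -0.08 e at the transition state. For its oxygen, the path opens with O6 with a charge of -0.82 e at the reactant end of the path and passes through O6 with a charge of -0.72 e at the transition state. The separated molecules supply the frontier orbitals. Partner A has the HOMO of partner A at -6.3 eV at B3LYP-D3(BJ)/def2-SVP and the LUMO of partner A at -1.7 eV at B3LYP-D3(BJ)/def2-SVP. Partner B has the HOMO of partner B at -7.8 eV at B3LYP-D3(BJ)/def2-SVP and the LUMO of partner B at -1.4 eV at B3LYP-D3(BJ)/def2-SVP. The gap from the HOMO of partner B to the LUMO of partner A at B3LYP-D3(BJ)/def2-SVP, 6.1 eV, is larger than the gap from the HOMO of partner A to the LUMO of partner B at B3LYP-D3(BJ)/def2-SVP, 5.0 eV.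

The energy of the step comes next. Barriers are counted from the separated molecules; unless something else is named they are given in electronic energy, in the gas phase, at ωB97M-V/def2-TZVP//B3LYP-D3(BJ)/def2-SVP. The two sides of the reaction differ by a reaction energy in electronic energy between the separate, relaxed molecules of the two sides at ωB97M-V/def2-TZVP//B3LYP-D3(BJ)/def2-SVP in the gas phase that comes to -51.9 kcal/mol. The climb to the saddle point comes out as a 22.2 kcal/mol barrier in electronic energy above the separated molecules at ωB97M-V/def2-TZVP//B3LYP-D3(BJ)/def2-SVP in the gas phase. The blind forecast of 20.0 kcal/mol for the barrier in electronic energy above the separated molecules at ωB97M-V/def2-TZVP//B3LYP-D3(BJ)/def2-SVP in the gas phase lies 2.2 kcal/mol under the calculated value.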